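The bonds to make and break are all labelled in the drawn reaction, `C[C:2](C)([NH:6][CH:4]=O)[CH3:8]>>C[C:2](C)=[NH:6].O=[CH:4][CH3:8]`. The class of this step gathers steps that start from one molecule, drawn from two public data sets and recomputed at one level, in each of which, as here, a carbon-carbon bond forms, a carbon-carbon bond breaks, a carbon-nitrogen bond breaks and a carbon-nitrogen single bond becomes a double bond. The class takes in which changing bonds share an atom and leaves out all else in a structure; in size the members go up to 10 non-hydrogen atoms.

The starting material is a formamide with a tert-butyl group on its nitrogen. C2 is the central carbon of that tert-butyl group: it carries three methyl groups, one of them the labelled C8, and its fourth bond goes to N6. N6 is the amide nitrogen, with one hydrogen on it, and it links C2 to C4. C4 is the formyl carbon, with one hydrogen and a double bond to oxygen. C8 is a methyl carbon with three hydrogens, and the chain C8, C2, N6, C4 connects it to the formyl carbon. The new bond C8-C4 forms between the methyl carbon and the formyl carbon. C2-C8 breaks, and the methyl group leaves the tert-butyl carbon. N6-C4 breaks, and the amide link is lost. C2-N6 rises to a double bond. At the saddle point, C2, N6, C4 and C8 stand in a ring of four atoms. The one molecule gives two: acetone imine, with two methyl groups on C2 and one hydrogen on N6, and acetaldehyde, with the methyl group C8 and one hydrogen on C4 beside its oxygen.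

B3LYP-D3(BJ)/def2-SVP for energies, geometries and harmonic frequencies alike, an ideal gas at 298.15 K and 1 atm; in this class one molecule passes through the saddle point, and barriers count from the minimum at the reactant end of the path. From electronic to Gibbs free energy a barrier adds three changes: zero-point energy, thermal enthalpy, and entropy times minus the temperature. This step has an electronic barrier of 92.8 kcal/mol; in free energy it stands at 90.5 kcal/mol: a correction of -2.3 kcal/mol. 151 steps counted for the class: a median correction of -3.0 kcal/mol, four in five between -4.1 kcal/mol and -1.5 kcal/mol; this step's correction lies inside that range. With only the electronic barrier of a further step in hand: take off 3.0 kcal/mol, keep 1.5 kcal/mol as margin; at least four of five counted steps lay inside. For this step the median correction gives 89.8 kcal/mol, the computed barrier 90.5 kcal/mol: a gap of 0.7 kcal/mol, inside the margin.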